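Question: when the nitrone `C/[N+:8]([O-:7])=[CH:6]/c1ccc(Cl)cc1` adds across the alkyne `FC(F)(F)[C:4]#[CH:9]`, which of the two orientations has which barrier, and how large is the gap between them?

Start with what the drawings show. In the nitrone, C6 carries a hydrogen and the para-chlorophenyl ring, N8 carries a methyl group and a formal positive charge, and O7 carries the formal negative charge. In the alkyne, C4 bears the trifluoromethyl group and C9 bears only a hydrogen. The ends of the three-atom unit C6, N8, O7 can each bond to one alkyne carbon, and a ring of five atoms results in the product.

The fork lies in which alkyne carbon goes to which end. On the substituted carbon at oxygen path, C6-C9 forms and O7-C4 forms, giving `C[N:8]1[O:7][C:4](C(F)(F)F)=[CH:9][C@@H:6]1c1ccc(Cl)cc1`, where the trifluoromethyl group stands on the ring carbon next to oxygen. On the substituted carbon at carbon path, C6-C4 forms and O7-C9 forms, giving `C[N:8]1[O:7][CH:9]=[C:4](C(F)(F)F)[C@H:6]1c1ccc(Cl)cc1`, where the trifluoromethyl group stands on the ring carbon next to C6. In both products C6-N8 drops to a single bond, and the alkyne triple bond is drawn as a double bond.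

What would one expect from the structures alone? The forecaster reasoned that the main interaction would run from a filled orbital of the nitrone into an empty orbital of the alkyne. It reasoned that the filled orbital would be weighted toward O7 and that the empty one would be weighted toward C9. Pairing these ends should join O7 with C9 and C6 with C4. The forecaster thought that negative character growing on C4 would be steadied by the trifluoromethyl group. Against this, the forecaster argued that this orientation would bring the trifluoromethyl group close to the carbon with the chlorophenyl ring. It reasoned that the trifluoromethyl group would polarise the alkyne only in part, and that the size of the groups would reduce the electronic advantage. The forecaster expected that the substituted carbon at carbon path would have the smaller barrier, by a narrow margin.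

A word on conventions: barriers are counted from the separated molecules; unless something else is named they are given in electronic energy, in the gas phase, at ωB97M-V/def2-TZVP//B3LYP-D3(BJ)/def2-SVP. On the orientation: the blind forecast that the substituted carbon at carbon path would have the lower barrier holds: the barrier in electronic energy above the separated molecules at ωB97M-V/def2-TZVP//B3LYP-D3(BJ)/def2-SVP in the gas phase on the substituted carbon at carbon path, 9.3 kcal/mol, is lower than that on the substituted carbon at oxygen path, 10.9 kcal/mol. The blind forecast of 1.5 kcal/mol for the gap by which the substituted carbon at carbon path would lie below the other, both barriers taken in electronic energy above the separated molecules at ωB97M-V/def2-TZVP//B3LYP-D3(BJ)/def2-SVP in the gas phase, came out 0.1 kcal/mol too small, which counts as a hit.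

Now follow each path to its saddle point, where the reacting atoms form a ring of five atoms. The optimised structure shows 2.22 Å for C6-C9 and 2.03 Å for O7-C4 at the transition state of the substituted carbon at oxygen path. Its rival has 2.28 Å for C6-C4 and 1.98 Å for O7-C9 at the transition state of the substituted carbon at carbon path. For what comes next, bond orders are Wiberg bond orders in the IAO basis and charges are IAO charges, at B3LYP-D3(BJ)/def2-SVP. On the position along the path, the transition state is early in both paths. In the second orientation, O7-C9 and C6-C4 are about equally far along at the transition state of the substituted carbon at carbon path.

What sets the two saddle points apart in charge? On the nitrone side, the two paths are about the same in the charge on C6 and the charge on O7, all at the transition state. The alkyne carbons are where to look. One orientation carries a charge of -0.23 e on C9 at the transition state of the substituted carbon at oxygen path and a charge of -0.05 e on C4. The other carries a charge of -0.18 e on C4 at the transition state of the substituted carbon at carbon path and a charge of -0.09 e on C9.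

The products come next: the reaction energy in electronic energy between the separate, relaxed molecules of the two sides at ωB97M-V/def2-TZVP//B3LYP-D3(BJ)/def2-SVP in the gas phase on the substituted carbon at oxygen path, -50.2 kcal/mol, is higher than that on the substituted carbon at carbon path, -54.2 kcal/mol. With the geometry's own method, the barrier in electronic energy above the separated molecules at B3LYP-D3(BJ)/def2-SVP in the gas phase on the substituted carbon at carbon path, 4.8 kcal/mol, is lower than that on the substituted carbon at oxygen path, 7.0 kcal/mol.

The answer to the question: the substituted carbon at carbon path is favoured over the substituted carbon at oxygen path, of the paths computed, and the barrier in electronic energy above the separated molecules at ωB97M-V/def2-TZVP//B3LYP-D3(BJ)/def2-SVP in the gas phase of the substituted carbon at carbon path lies 1.6 kcal/mol below that of the substituted carbon at oxygen path.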